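Reading this as someone who makes molecules, I begin with the drawing: `O[C@@H]([C@H]1OCC(=C1C(O)=O)/C=C/CCC)[CH:8]=[CH2:7].c1(F)ccc([C:6]#[N+:2][O-:5])cc1>>O=C(C1=C(CO[C@@H]1[C@@H]([C@@H:8]1[O:5][N:2]=[C:6]([CH2:7]1)c1ccc(F)cc1)O)/C=C/CCC)O`. The alkene that reacts sits at the end of a short arm. C7 is a bare terminal methylene, and C8 carries one hydrogen and the carbinol carbon, which bears the hydroxyl group and is attached to the five-membered oxygen ring. That ring also carries the carboxylic acid group and the pentenyl chain, and neither of these stands directly on a reacting atom. On the other partner, C6 bears the fluorophenyl ring and is triple-bonded to N2, and N2 carries O5.

In kind, the step is a cycloaddition of a nitrile oxide to a terminal alkene.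

C7-C6 is a new bond, and so is C8-O5. C7-C8 falls to a single bond, and the triple bond C6-N2 becomes a double bond. The product carries a new five-membered ring.

The drawing leaves four things open. How far apart are the reacting atoms at the transition state? Which partner gives up charge? How high is the barrier? Where does the step finish? Both energies and geometries are those of OrbMol v2, which is a neural network potential. The potential approximates ωB97M-V/def2-TZVPD. Energies and geometries both carry a correction from a small network trained on like steps at the potential's target DFT level.

The optimised transition state has a C7-C6 distance of 2.19 Å and C8-O5 at 2.34 Å in the transition structure. Set beside that, the calculation returns C7-C6 of length 1.50 Å at the product end and C8-O5 at 1.45 Å at the product end of the path. How much bonding goes with those transition-state distances? In what comes next, Wiberg bond orders and charges are those of GFN2-xTB. The two new bonds show a bond order of 0.25 for C7-C6 at the saddle and a bond order of 0.16 for C8-O5. The old bonds among the reacting atoms stand at a bond order of 1.71 for C7-C8, a bond order of 2.09 for C6-N2 and a bond order of 1.36 for N2-O5.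

And the charge? Here the substrate has given up electron density at the transition state, and the fluorophenyl nitrile oxide has taken up electron density at the transition state.

Now the cost. For the energies, barriers are counted from the separated molecules, in gas-phase electronic energy. This step carries a 9.9 kcal/mol barrier. The product side comes with a -55.0 kcal/mol reaction energy between the isolated, relaxed molecules of both sides. One starting conformer stands behind the barrier. The drawing leaves out a hydrogen bond from a hydroxyl hydrogen of the substrate to O5, present at the start and at the saddle point.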